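In `CC(=O)O/[CH:5]=[CH:9]\[CH2:4][O:2][C:3]#[N:7]>>CC(=O)O[C@H:5]([CH:9]=[CH2:4])[N:7]=[C:3]=[O:2]`, N7-C5 forms and O2-C4 breaks: the nitrogen end of the cyano group becomes attached to C5, and the methylene carbon C4 gives up its oxygen. The reactant is an unsaturated ester of acetic acid: the acetoxy group sits on C5 through its single-bonded oxygen, C5 is double-bonded to C9, and the acetoxy group and C4 stand cis across that double bond. C9 bears one hydrogen and links the alkene to C4, a methylene group whose oxygen O2 carries the cyano group, with C3 joined to O2 and triple-bonded to N7. The six atoms N7, C3, O2, C4, C9 and C5 make up the ring of the transition state. Along this ring, C9-C5 drops to a single bond, C4-C9 rises to a double bond, C3-O2 rises to a double bond, and N7-C3 passes from triple to double. The product has a new stereocentre at C5, which bears one hydrogen, the acetoxy group, the nitrogen N7 and a vinyl group ending in C4.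

The numbers of 47 reactions of our own computing, each, as drawn, a [3,3]-sigmatropic rearrangement of an allylic cyanate or thiocyanate to an isocyanate or isothiocyanate, stand together on a card (a summary in numbers, counted over reactions of one class) of this reaction's class; all of them start from an allyl cyanate. The card's members are told apart by the (Z) group on the end carbon of the allyl part of the cyanate; no other drawn feature differs among them. The setting: electronic energy, ωB97M-V/def2-TZVP//B3LYP-D3(BJ)/def2-SVP, the gas phase; a barrier is measured from the minimum at the reactant end of the path. The card's barriers: median 18.9 kcal/mol; eight in ten from 13.8 kcal/mol to 21.0 kcal/mol. As an estimate for a member left out, the median of the others has a mean absolute error of 1.7 kcal/mol; for 70% of the members it lies within two kcal/mol. The estimate for this reaction is 19.0 kcal/mol: the median of the members beside it. The calculation on this reaction itself puts the barrier at 17.6 kcal/mol. That lies inside the span of the card's middle eight tenths. The estimate came out 1.4 kcal/mol too high, a miss about as large as the card's mean error of 1.7 kcal/mol. At the saddle point, for N7-C5 eight of ten of the card's reactions have 2.42 Å to 2.66 Å, the card estimates 2.52 Å, and the calculation gives 2.52 Å; for O2-C4 eight of ten of the card's reactions have 2.02 Å to 2.08 Å, the card estimates 2.04 Å, and the calculation gives 2.08 Å.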